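Which groups sit on the reacting atoms? The reaction as drawn is `C[CH2:6][C:9](C)(C)[CH2:7][O:2]N>>C[C:9](C)=[CH2:7].C[CH2:6][O:2]N`. The reactant is one saturated open-chain molecule, an alkoxyamine. C9 is a quaternary carbon: it carries two methyl groups and is bonded to the methylene carbons C6 and C7. C6 bears a methyl group, and the two carbons are an ethyl group on C9. C7 bears O2, and O2 bears an amino group, whose nitrogen stands outside the reacting atoms.

The bonds that change in this step: a carbon-oxygen bond forms, a carbon-carbon bond breaks, a carbon-oxygen bond breaks and a carbon-carbon single bond becomes a double bond; the members of its class, steps that start from one molecule, drawn from two public data sets and recomputed here, share this pattern. Of a structure only the changing bonds, and which of them have an atom in common, decide on membership; 10 non-hydrogen atoms is the largest member's size.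

Which atoms exchange partners? C9-C6 breaks and C7-O2 breaks. C6-O2 forms between two atoms that the reactant joins only through C9 and C7. At the saddle point, C6, C9, C7 and O2 make up a ring of four atoms.

What is new in the two products? C9-C7 rises to a double bond, the one double bond of `[CH2:7]=[C:9](C)C`: C9 now bears two methyl groups and C7 as its double-bonded partner, and C7 is a terminal methylene. The new bond C6-O2 stands in `C[CH2:6][O:2]N`: O2 now bears the ethyl group and the amino group.

Measured from the minimum at the reactant end of the path, the two barriers share one level, B3LYP-D3(BJ)/def2-SVP, which also gave geometries and harmonic frequencies; the gas counts as ideal, 1 atm, 298.15 K; in this class one molecule passes through the saddle point. A free energy of activation holds more than the electronic barrier: the changes in zero-point energy and thermal enthalpy, and the entropy change times minus the temperature. This step has an electronic barrier of 94.6 kcal/mol; in free energy it stands at 89.2 kcal/mol: a correction of -5.4 kcal/mol. The entropy term alone comes to -1.1 kcal/mol: a single molecule keeps its translation and nearly all its rotation on the way to the saddle point. Among 325 steps of this class the correction runs from -4.6 kcal/mol to -1.5 kcal/mol in four cases of five, with -2.8 kcal/mol as its median; the step told here lies under that range. With 2.8 kcal/mol taken off, the electronic barrier met the barrier in free energy within 1.8 kcal/mol in at least four of five counted steps; the same serves for a further step of the class. Here: 94.6 kcal/mol less 2.8 kcal/mol leaves 91.8 kcal/mol, against 89.2 kcal/mol computed: 2.6 kcal/mol apart, outside the margin.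

How often such an estimate holds was counted on some computed cases of the class; for further cases it may hold less often.

For steps much like this one the more reliable ωB97M-V/def2-TZVP puts the electronic barrier about 10 kcal/mol higher than B3LYP-D3(BJ)/def2-SVP does, which would make it about 105 kcal/mol for this step.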